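Which bonds have to be made and broken, named by their atom labels, in `CCC/[CH:6]=[S+:3]/[O-:4].CC(=O)[C:9]#[CH:7]>>CCC[C@@H:6]1[S:3][O:4][CH:7]=[C:9]1C(C)=O`, and what becomes of the computed barrier of this step? As drawn, from left to right, this step is a 1,3-dipolar cycloaddition of a sulfine (a thiocarbonyl oxide) to an alkyne. This sulfine has two forms, and this step starts from the one with the larger group on carbon across from the oxygen; its barrier and reaction energy count from that form alone. C6-C9 and O4-C7 have to be made, and no bond has to be broken outright: C6-S3 drops to a single bond and C9-C7 drops to a double bond. The sulfine `CCC/[CH:6]=[S+:3]/[O-:4]` is a chain of three heavy atoms, C6, S3 and O4. S3 bears the formal positive charge, O4 bears the formal negative charge, and C6 carries one hydrogen and a propyl chain. The alkyne `[CH:7]#[C:9]C(C)=O` has its triple bond between C7 and C9: C7 is the terminal carbon with one hydrogen, and C9 carries an acetyl group. The product `CCC[C@@H:6]1[S:3][O:4][CH:7]=[C:9]1C(C)=O` is a neutral five-membered ring that runs C6, S3, O4, C7, C9. In this ring, C6 is a stereocentre with four different neighbours: the propyl chain, a hydrogen, S3 and C9. No structure was relaxed in a solvent model: each such model acts on the gas-phase geometries as they are; the zero of every barrier is the separated molecules; one level serves throughout, B3LYP-D3(BJ)/def2-SVP, and the energies are electronic. This step has a barrier of 4.3 kcal/mol in the gas phase and one of 7.8 kcal/mol in a conductor-like polarizable continuum model of acetonitrile, and the shift is +3.5 kcal/mol. Taking the 695 counted steps of the class together, eight of ten shifts lie from +1.5 kcal/mol to +4.2 kcal/mol, around a median of +3.1 kcal/mol; this step, itself counted, lies within that span. Turning to a further step of this class, the barrier in the conductor-like model of acetonitrile is estimated as the one in the gas phase plus 3.1 kcal/mol, in most cases within 1.6 kcal/mol, the farthest that the span runs from its median; no error of a continuum model is in that margin, only the spread of the shift; more than half of the median shift is margin here (1.6 kcal/mol of 3.1 kcal/mol): the direction carries to a further step, the size much less so. Carried out on this step, the rule gives 4.3 kcal/mol plus 3.1 kcal/mol, that is 7.4 kcal/mol, and the calculation in the conductor-like model of acetonitrile has 7.8 kcal/mol, so that 0.4 kcal/mol lies between the two, inside the margin; the barrier in the gas phase, left as it is, lies 3.5 kcal/mol from the value computed in the conductor-like model of acetonitrile.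

How often such an estimate holds was counted on some computed cases of the class; for further cases it may hold less often.

Oxidised sulfur needs a larger basis than def2-SVP. On the same geometries the more reliable ωB97M-V/def2-TZVP gives this step a gas-phase barrier of 15.4 kcal/mol.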